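`CC(=O)[N-:6][N+:7](C)=[CH2:1].CNC(=O)[CH:5]=[CH2:3]`

An acetyl group sits on N6 and a methyl group on N7 of one molecule, a methylcarbamoyl group sits on C5 of the other, and C1 and C3 are unsubstituted methylene ends: `CC(=O)[N-:6][N+:7](C)=[CH2:1].CNC(=O)[CH:5]=[CH2:3]>>CNC(=O)[C@H:5]1[N:6](C(C)=O)[N:7](C)[CH2:1][CH2:3]1`.

The step drawn here, read from left to right, is a 1,3-dipolar cycloaddition of an azomethine imine to an alkene.

What stands on the left side? The first molecule, `[CH2:1]=[N+:7](C)[N-:6]C(C)=O`, has a formal negative charge on N6 and a formal positive charge on N7, and N7 is double-bonded to C1. The second molecule, `[CH2:3]=[CH:5]C(=O)NC`, is a secondary amide whose double bond joins C3 and C5.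

What stands on the right side? One molecule, `CNC(=O)[C@@H:5]1[CH2:3][CH2:1][N:7](C)[N:6]1C(C)=O`, is drawn with a five-membered ring and with no formal charges. Its ring atom C5 is a stereocentre, drawn with one definite configuration.

Which bonds are new? Two bonds form. C1-C3 joins the two methylene ends. N6-C5 joins the nitrogen that bears the acetyl group to the carbon that bears the methylcarbamoyl group.

Which bonds are gone? The two double bonds of the left side are lost as double bonds: C1-N7 drops to a single bond, and C3-C5 drops to a single bond.

The class is one in which two molecules become one; geometries, harmonic frequencies and energies are all computed at B3LYP-D3(BJ)/def2-SVP in the gas phase; for both reaction energies the reactant side's energy is taken off the product side's: a difference between the separate, relaxed molecules of the two sides. For this step the calculation gives a reaction energy of -55.3 kcal/mol in electronic energy and of -50.1 kcal/mol with zero-point energy: its correction is +5.2 kcal/mol. Zero-point energy is what vibrations hold even at absolute zero; two molecules end as one, so free motion has turned into further vibrations, and the product side holds more zero-point energy. Class aside, over 22,029 computed steps in which two molecules become one, none larger than 28 non-hydrogen atoms, the median correction is +4.5 kcal/mol, four in five from +3.4 kcal/mol to +5.6 kcal/mol; where no class is known, add 4.5 kcal/mol to the electronic reaction energy and keep a margin of 1.1 kcal/mol. That margin comes from the classes counted, most of them cycloadditions, and holds less often outside them. In this one class 238 steps are counted: median correction +4.7 kcal/mol, four fifths of them between +4.3 kcal/mol and +5.1 kcal/mol; the step told here stands over that range. To estimate the reaction energy with zero-point energy of a further step of this class, add 4.7 kcal/mol to its electronic reaction energy and allow 0.4 kcal/mol, that range's farthest reach from its median; neither margin says how accurate a reaction energy is at this level: each measures the spread of the correction. For this step the count of molecules alone leads to -50.8 kcal/mol, the calculation to -50.1 kcal/mol: a gap of 0.7 kcal/mol, inside the count's margin of 1.1 kcal/mol. Worked with the class's median, -55.3 kcal/mol plus 4.7 kcal/mol comes to -50.6 kcal/mol, 0.5 kcal/mol from the computed -50.1 kcal/mol, outside the class's margin of 0.4 kcal/mol; of the two the class's rule lands nearer.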